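`CCC[C:9](=[O:1])[C:2](C)=[C:3](C)[CH3:8]`

The carbonyl carbon C9 carries a propyl chain and the oxygen O1. Next to it stands C2, which bears a methyl group and is joined by a double bond to C3. C3 bears two methyl groups, and one of them, C8, holds the hydrogen H8. The atoms O1, C9, C2, C3 and C8 thus form an unbroken chain with an oxygen at one end and a methyl carbon at the other. Drawn with labels, the step is `CCC[C:9](=[O:1])[C:2](C)=[C:3](C)[CH3:8]>>CCC/[C:9]([OH:1])=[C:2](\C)[C:3](C)=[CH2:8]`. The step drawn here, read from left to right, is a [1,5] sigmatropic shift of hydrogen from a methyl group, cis to the carbonyl group, to the oxygen of an enone or enal, giving a dienol. H8-O1 forms and H8-C8 breaks. Along the chain, C8-C3 rises to a double bond, C3-C2 drops to a single bond, C2-C9 rises to a double bond and C9-O1 drops to a single bond. The product, `[CH2:8]=[C:3](C)/[C:2](C)=[C:9](\[OH:1])CCC`, keeps the propyl chain on C9 and has a hydroxyl group on that same carbon.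

What does this reorganisation cost at the saddle point, and what separates the two ends of the path? How far does each number differ from level to level? The saddle point and the minima on both sides were optimised at B3LYP-D3(BJ)/def2-SVP in the gas phase; every other level here is a single point on those structures. Unless the sentence names something else, read every energy as electronic energy at B3LYP-D3(BJ)/def2-SVP in the gas phase and every barrier as measured from the reactant at its lowest located minimum. The geometry's own level comes first. For the passage of H8 from C8 to O1, the calculation finds a barrier of 26.7 kcal/mol in electronic energy above the reactant at its lowest located minimum at B3LYP-D3(BJ)/def2-SVP in the gas phase. For the whole step, the computed result is a reaction energy that comes to 10.8 kcal/mol in electronic energy between the reactant and the product, each at its lowest located minimum at B3LYP-D3(BJ)/def2-SVP in the gas phase.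

The next single point is B3LYP-D3(BJ)/6-31G(d), which differs from the geometry's own level in the basis set alone. What does that level give for the two quantities? Its single point yields a barrier of 30.4 kcal/mol in electronic energy above the reactant at its lowest located minimum at B3LYP-D3(BJ)/6-31G(d)//B3LYP-D3(BJ)/def2-SVP in the gas phase. The step as a whole then shows a reaction energy that comes to 14.5 kcal/mol in electronic energy between the reactant and the product, each at its lowest located minimum at B3LYP-D3(BJ)/6-31G(d)//B3LYP-D3(BJ)/def2-SVP in the gas phase. Set against B3LYP-D3(BJ)/def2-SVP, B3LYP-D3(BJ)/6-31G(d)//B3LYP-D3(BJ)/def2-SVP raises the barrier, counted from the reactant at its lowest located minimum, by 3.7 kcal/mol; both barriers are in electronic energy in the gas phase.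

The last single point on those structures brings a different functional and a different basis set. Here the saddle point stands at a barrier of 25.4 kcal/mol in electronic energy above the reactant at its lowest located minimum at PBE0-D3(BJ)/def2-TZVP//B3LYP-D3(BJ)/def2-SVP in the gas phase. For the whole step, this single point provides a reaction energy that comes to 9.2 kcal/mol in electronic energy between the reactant and the product, each at its lowest located minimum at PBE0-D3(BJ)/def2-TZVP//B3LYP-D3(BJ)/def2-SVP in the gas phase. Set against B3LYP-D3(BJ)/def2-SVP, PBE0-D3(BJ)/def2-TZVP//B3LYP-D3(BJ)/def2-SVP lowers the barrier, counted from the reactant at its lowest located minimum, by 1.3 kcal/mol; both barriers are in electronic energy in the gas phase.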